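`[CH2:1]=[CH:5][CH:8]=[CH2:7].c1cc(C[CH:2]=[O:6])co1`

A single group separates these two reactions: one hydrogen on C1 of the diene `C=CC=C` is replaced by an acetyl group, giving the diene `C=C/C=C/C(C)=O`. The partner in both is the aldehyde `O=CCc1ccoc1`, and the hydrogen member is drawn as `[CH2:1]=[CH:5][CH:8]=[CH2:7].c1cc(C[CH:2]=[O:6])co1>>c1cc(C[C@@H:2]2[CH2:1][CH:5]=[CH:8][CH2:7][O:6]2)co1`. C1-C2 and C7-O6 form in the same step, and the products `[CH:8]1=[CH:5][CH2:1][C@@H:2](Cc2ccoc2)[O:6][CH2:7]1` and `CC(=O)[C@@H:1]1[CH:5]=[CH:8][CH2:7][O:6][C@H:2]1Cc1ccoc1` each hold a six-membered ring. In that ring C5-C8 rises to a double bond, while C1-C5, C8-C7 and C2-O6 drop to a single bond. The acetyl group therefore stands on an atom that gains a bond, C1, and its own carbonyl takes no new bond. The two bonds that form are the same in both members.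

This leaves several questions open. How high is each barrier? What happens at C1, where the group sits, and what happens at the other end of the diene, at C7 and O6? How evenly do the two new bonds form?

What follows is electronic energy at ωB97M-V/def2-TZVP on geometries from B3LYP-D3(BJ)/def2-SVP in the gas phase, with each barrier counted from the separated molecules, wherever nothing else is named. For this pair, going from the hydrogen member to the acetyl member lowers the barrier in electronic energy above the separated molecules at ωB97M-V/def2-TZVP//B3LYP-D3(BJ)/def2-SVP in the gas phase by 2.3 kcal/mol, from 25.4 kcal/mol to 23.1 kcal/mol. A second pair of barriers stands beside these: the barrier in electronic energy above the separated molecules at B3LYP-D3(BJ)/def2-SVP in the gas phase for the hydrogen member, 20.1 kcal/mol, is higher than that for the acetyl member, 17.5 kcal/mol.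

The transition states come next. The charges are IAO charges and the bond orders are of Wiberg's kind, in the IAO basis, at B3LYP-D3(BJ)/def2-SVP. In each, the reacting atoms form a ring of six atoms, and each is exo. In the calculation, the transition state is central in both members, and the two members are about the same in the mean share of their change in bond order that the two forming bonds have made and the charge on C2, all at the transition state.

The contrast begins at the substituted carbon, where C1-C2 forms. On that atom, the charge on C1 at the transition state of the acetyl member, -0.22 e, is more positive than that at the transition state of the hydrogen member, -0.29 e. The other new bond, C7-O6, joins the opposite terminus of the diene to the aldehyde oxygen. On its carbon, the charge on C7 at the transition state of the hydrogen member, -0.12 e, is more negative than that at the transition state of the acetyl member, -0.09 e.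

How evenly do the two bonds change? The computed structures give this contrast: the synchronicity at the transition state of the acetyl member, 0.95, is larger than that at the transition state of the hydrogen member, 0.86. Within the acetyl member, C7-O6 and C1-C2 are about equally far along at the transition state of the acetyl member. At the end of the step, the reaction energy in electronic energy between the separate, relaxed molecules of the two sides at ωB97M-V/def2-TZVP//B3LYP-D3(BJ)/def2-SVP in the gas phase for the hydrogen member, -27.7 kcal/mol, is lower than that for the acetyl member, -24.6 kcal/mol.

The oxygen remains. On O6, the charge on O6 at the transition state of the hydrogen member, -0.45 e, is more negative than that at the transition state of the acetyl member, -0.41 e.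

Does the charge on O6 go along with the barrier in this pair?

In this pair the lower barrier in electronic energy above the separated molecules at ωB97M-V/def2-TZVP//B3LYP-D3(BJ)/def2-SVP in the gas phase goes with the less negative charge on O6 at the transition state.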